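A: On seeing the structures, the forecaster thought of a proton passed within one molecule. The starting species `C=C[C@H](C)C(=[NH2+:4])[C:7](=[O:3])[O-]` carries a positive formal charge on nitrogen and a negative one on the carboxylate group. The product `[H]/N=C(/C(=O)O)C(C)C=C` is drawn with no formal charges.

B: Which bonds are involved?

A: N4-H4 breaks and O3-H4 forms. N4 and O3 are separated by two carbons, the imine carbon and C7. With H4 that makes a ring of five atoms at the transition state.

B: How did the forecaster go on from there?

A: The forecaster reasoned that nothing around the molecule would steady the separated charges. It reasoned that the charged form should therefore be a shallow minimum, and that the neutral form should lie below it. The forecaster concluded that the transition state should come early, with H4 still near the nitrogen.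

B: And the heavy atoms?

A: The forecaster pictured the carboxylate oxygen as already placed near the iminium hydrogen. It reasoned that the skeleton would have to rearrange only slightly. The forecaster judged that the branch with the vinyl group would be a spectator. The barrier was expected to be very low. The breaking bond was expected to be stretched somewhat, and the forming bond was expected to be still longer than in the finished acid.

B: Then the geometry. What are the reference lengths?

A: The calculation gives an N4-H4 distance of 1.05 Å at the reactant end of the path. For the acid it gives an O3-H4 distance of 0.99 Å at the product end of the path.

B: And at the saddle point?

A: There the calculation finds lengths of 1.44 Å for O3-H4 and 1.15 Å for N4-H4 at the transition state.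

B: Lengths are one measure. What do the bond orders say?

A: A word on terms: by bond order is meant the Wiberg bond order in the IAO basis, by charge the IAO charge, at B3LYP-D3(BJ)/def2-SVP. The calculation gives a bond order of 0.61 for N4-H4 at the transition state and a bond order of 0.27 for O3-H4. In terms of progress, N4-H4 has covered 23% of the way to its product bond order, and O3-H4 has covered 24% of the way to its product bond order.

B: So how do the two stand against each other?

A: O3-H4 and N4-H4 are about equally far along at the transition state. The calculation also gives a synchronicity of 0.98 at the transition state, and along the path the bonds change in one stage.

B: Does the carboxylate carbon-oxygen bond take part?

A: The calculation gives a bond order of 1.41 for C7-O3 at the transition state.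

B: Does the charge on the travelling hydrogen shift?

A: The calculation puts 0.31 e on H4 at the reactant end of the path and 0.30 e on H4 at the transition state.

B: Now the energies. On what footing?

A: The convention is this: energies are given in electronic energy at M06-2X/def2-TZVP//B3LYP-D3(BJ)/def2-SVP in the gas phase, unless something else is named, and a barrier is counted from the minimum at the reactant end of the path. The calculation gives a 1.4 kcal/mol barrier in electronic energy above the minimum at the reactant end of the path at M06-2X/def2-TZVP//B3LYP-D3(BJ)/def2-SVP in the gas phase.

B: And the whole step?

A: It comes with a reaction energy of -15.5 kcal/mol in electronic energy between the minima at the two ends of the path at M06-2X/def2-TZVP//B3LYP-D3(BJ)/def2-SVP in the gas phase.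

B: Take the items one at a time. The height?

A: On the barrier: the blind forecast of 3.0 kcal/mol for the barrier in electronic energy above the minimum at the reactant end of the path at M06-2X/def2-TZVP//B3LYP-D3(BJ)/def2-SVP in the gas phase came out 1.6 kcal/mol too high, which counts as a hit.

B: The place of the saddle point?

A: On that, the blind forecast that the transition state would be early holds: the saddle point is early.

B: The forming bond?

A: For the oxygen side, the blind forecast of 1.32 Å for O3-H4 at the transition state came out 0.12 Å too short, which counts as a hit.

B: And the breaking one?

A: For the nitrogen side, the forecast of 1.22 Å for N4-H4 came out 0.07 Å too long, which counts as a hit.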